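In the ketene `CC[CH:1]=[C:6]=O`, C1 carries an ethyl group and one hydrogen, and its neighbour C6 is the central carbon of the two cumulated double bonds, with the ketene oxygen at the end of the chain. In the aldehyde `FC(F)(F)c1cccc([CH:8]=[O:7])c1`, C8 carries one hydrogen and a benzene ring, that ring bears a trifluoromethyl group meta to C8, and O7 is the carbonyl oxygen. The product side is a single molecule, `CC[C@H:1]1[C:6](=O)[O:7][C@@H:8]1c1cccc(C(F)(F)F)c1`, which holds every atom of the two reactants.

As drawn, from left to right, this step is a [2+2] cycloaddition of a ketene with a carbonyl compound to a beta-lactone.

Two bonds form between the two molecules. C1-C8 is a new bond, from the ethyl-bearing carbon of the ketene to the carbon of the aldehyde that carries the benzene ring. C6-O7 is the other new bond, from the central carbon of the ketene to the aldehyde oxygen. What is gone is one bond of each of two double bonds: C1-C6 drops to a single bond, and C8-O7 drops to a single bond. The ring of the product has four members, in the sequence C1, C6, O7, C8, and it is a cyclic ester. C6 bears the former ketene oxygen as its carbonyl oxygen. In the product, the four neighbours of C1 are the ethyl group, a hydrogen, C6 and C8. Those of C8 are the substituted benzene ring, a hydrogen, O7 and C1. Each of these two carbons is a stereocentre, drawn with a defined configuration. No species on either side carries a formal charge.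

All energies are electronic energies in the gas phase; a reaction energy is the difference between the separate, relaxed molecules of the two sides; the geometries come from B3LYP-D3(BJ)/def2-SVP and stay the same at both levels. This step's reaction energy reads -24.3 kcal/mol at B3LYP/def2-SVP and -30.6 kcal/mol at B3LYP-D3(BJ)/def2-SVP: the reaction energy shifts by -6.3 kcal/mol. For this class (383 counted steps), the same change of level shifts the reaction energy by -5.6 kcal/mol in the median, by -7.2 kcal/mol to -4.3 kcal/mol in eight of ten; among those counted, this step lies inside that span. Given a further step of the class, the estimate of the reaction energy at B3LYP-D3(BJ)/def2-SVP is the value at B3LYP/def2-SVP less 5.6 kcal/mol, allowing 1.6 kcal/mol, that span's farthest reach from its median; that margin is on the change of level alone. Applied to this step, the rule turns -24.3 kcal/mol into -29.9 kcal/mol (less 5.6 kcal/mol); at B3LYP-D3(BJ)/def2-SVP the calculation gives -30.6 kcal/mol, 0.7 kcal/mol away, inside the margin.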